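`Fc1ccc([C:8]#[N+:9][CH2-:1])cc1.FC(F)C[C:5]#[CH:4]>>Fc1ccc([C:8]2=[N:9][CH2:1][C:5](CC(F)F)=[CH:4]2)cc1`

`Fc1ccc([C:8]#[N+:9][CH2-:1])cc1.FC[C:5]#[CH:4]>>FC[C:5]1=[CH:4][C:8](c2ccc(F)cc2)=[N:9][CH2:1]1`

The pair shown is made of two reactions of a single class: each time, from left to right as drawn, a 1,3-dipolar cycloaddition of a nitrile ylide to an alkyne.

Both the difluoromethyl member and the fluoro member have the same nitrile ylide on the left-hand side: a fluorophenyl ring on C8, then N9, then the methylene end C1, with a positive charge drawn on N9 and a negative one on C1. Its partner on the left is a terminal alkyne in each case, with hydrogen on C4 and a substituent on C5. Each right-hand side is a single neutral molecule with a five-membered ring. The ring atoms run C8, N9, C1, C5, C4. Two bonds are new, C8-C4 and C1-C5, and the drawing has no bond that breaks. C4-C5 is drawn triple on the left and double on the right; the carbon-nitrogen triple bond of the ylide is also drawn double on the right, and the formal charges are gone. The changed group stands on the methylene carbon attached to C5: in the difluoromethyl member that carbon bears a difluoromethyl group, in the fluoro member a fluorine atom. On both sides this carbon is the neighbour of C5, and the changed group lies two bonds from C5, outside the ring on the right-hand side.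

Only the kind of energy changes; level and medium stay B3LYP-D3(BJ)/def2-SVP and the gas phase; which member has the lower, that is the more negative, reaction energy is said only for differences above 1.0 kcal/mol; the four numbers rest on the structures optimised at B3LYP-D3(BJ)/def2-SVP, on which the harmonic frequencies are computed at the same level; either member's reaction energy is a difference between the separate, relaxed molecules of the two sides: right-hand side less left-hand side; in the zero-point-corrected energy each molecule's electronic energy is raised by the zero-point energy of its harmonic vibrations.

Taken in electronic energy, the reaction energy is -94.9 kcal/mol in the difluoromethyl member's case and -96.0 kcal/mol in the fluoro member's: a difference of 1.1 kcal/mol, and the fluoro member lies lower.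

For the reaction energy in the zero-point-corrected energy the calculation returns -89.3 kcal/mol for the difluoromethyl member and -90.4 kcal/mol for the fluoro member; the difference comes to 1.1 kcal/mol, and the lower value belongs to the fluoro member.

Run the fluoro member's reaction forwards and the difluoromethyl member's backwards, on paper: the energy of that exchange is the fluoro member's reaction energy less the difluoromethyl member's.

As the kind of energy changes, the difluoromethyl member's reaction energy shifts by +5.6 kcal/mol, the fluoro member's by +5.6 kcal/mol: the difference stays at -1.1 kcal/mol, the same to the tenth.

For 330 counted pairs from 305 reactions of the class, 0.1 kcal/mol is the median size of a difference's change, 5.7 kcal/mol that of a reaction energy's shift; in eight pairs out of ten the change is 0.5 kcal/mol or less; a lower member can be named in electronic energy in 193 pairs: in the zero-point-corrected energy the same member is lower in 187, the other in none, and the call is too close in 6; this pair was itself counted for the class.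

For a pair of the class that was not counted, take the difference in the zero-point-corrected energy to be its value in electronic energy: within 0.5 kcal/mol of that value eight times out of ten; in 187 of the 193 ranked pairs the lower member stays the same; single reaction energies are shifted at least twice as much, 5.7 kcal/mol against 0.1 kcal/mol in the median; the accuracy of the harmonic treatment is not what these counts test.

In this pair the difference is the same to the tenth at both settings, within the rule's 0.5 kcal/mol; and the fluoro member keeps the lower reaction energy from electronic energy to the zero-point-corrected energy.

How often such an estimate holds was counted on some computed cases of the class; for further cases it may hold less often.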